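Student: Which bonds have to be made and broken in `CO/[CH:8]=[CH:9]/[CH:7]=[CH2:3].C1CC1[CH:5]=[S:6]>>CO[C@H:8]1[CH:9]=[CH:7][CH2:3][C@H:5](C2CC2)[S:6]1`, and what does the calculation make of this step?

Tutor: Two new bonds have to be made, C3-C5 and C8-S6, while C5-S6 drops to a single bond. As drawn, from left to right, this step is a hetero-Diels-Alder reaction of a diene with a thiocarbonyl compound. Take the left side. The diene `[CH2:3]=[CH:7]/[CH:9]=[CH:8]/OC` is a chain of four carbons in the sequence C8, C9, C7, C3, with double bonds drawn between C8 and C9 and between C7 and C3. C3 is a methylene end, and C8 carries one hydrogen and a methoxy group, which stands trans to C7 across the double bond. Its partner, `[S:6]=[CH:5]C1CC1`, has a cyclopropyl group and one hydrogen on C5, and C5 is doubly bonded to the sulfur S6. On the right side stands one molecule, `CO[C@H:8]1[CH:9]=[CH:7][CH2:3][C@H:5](C2CC2)[S:6]1`, with a six-membered ring that holds the sulfur S6 between C5 and C8. Within the old diene chain, C9-C8 and C3-C7 each drop to a single bond, and C7-C9 rises to a double bond. C8 and C5 are drawn as stereocentres, with the methoxy group on C8 and the cyclopropyl group on C5.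

By reaction energy is meant the difference between the separate, relaxed molecules of the two sides; both levels are run on one set of geometries, from B3LYP-D3(BJ)/def2-SVP; the comparison is of electronic energies in the gas phase. For this step the calculation gives a reaction energy of -35.0 kcal/mol at M06-2X/def2-TZVP and of -38.0 kcal/mol at ωB97M-V/def2-TZVP; that is a shift of -3.0 kcal/mol. In this class, with 160 steps counted, the median shift is -2.8 kcal/mol and eight of ten fall between -4.3 kcal/mol and -1.4 kcal/mol; not among those counted, this step lies inside that span. As to a further step of the class, take 2.8 kcal/mol off the value at M06-2X/def2-TZVP, and the result estimates that step's reaction energy at ωB97M-V/def2-TZVP, give or take 1.5 kcal/mol, as far as that span reaches from the median; the margin tells how well the one level can stand in for the other in this class, not how accurate either is; 1.5 kcal/mol of margin on a median of 2.8 kcal/mol is more than half: what carries to a further step is the direction of the shift more than its size. Worked on this step, -35.0 kcal/mol less 2.8 kcal/mol makes -37.8 kcal/mol; at ωB97M-V/def2-TZVP the calculation gives -38.0 kcal/mol, a gap of 0.2 kcal/mol, inside the margin; without the median shift the two values lie 3.0 kcal/mol apart.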